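`CC(=O)[N-:3]/[N+:9](C)=[N:8]/C.C[C:2]#[CH:5]>>CC(=O)[N:3]1[N:9](C)[N:8](C)[CH:5]=[C:2]1C`

`CC(=O)[N-:3]/[N+:9](C)=[N:8]/C.FC(F)[C:2]#[CH:5]>>CC(=O)[N:3]1[N:9](C)[N:8](C)[CH:5]=[C:2]1C(F)F`

The two reactions shown share their class: either one, taken from left to right as drawn, is a 1,3-dipolar cycloaddition of an azimine to an alkyne.

The two structures differ in one group: a methyl group in the methyl member, a difluoromethyl group in the difluoromethyl member. On the left-hand side of each reaction stand two separate molecules. One is the azimine, an open chain of three nitrogens: N3 carries an acetyl group and the formal negative charge, N9 carries a methyl group and the formal positive charge, and N8 carries a methyl group and is double-bonded to N9. The other is a terminal alkyne with the triple bond C5-C2 and a hydrogen on C5. On the right-hand side of each reaction stands one molecule, a ring of five atoms in the order N3, N9, N8, C5, C2, with the formal charges gone. Two bonds are new in it, N8-C5 and N3-C2, and no bond is gone. N8-N9 drops to a single bond, and C5-C2 is a double bond on this side. The changed group sits directly on C2, an atom whose bonds change: on the alkyne carbon at the left, and on the ring carbon bonded to N3 at the right.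

Neither the kind of energy nor the level changes: each number is an electronic reaction energy at B3LYP-D3(BJ)/def2-SVP; two reaction energies within 1.0 kcal/mol of each other are too close to call; otherwise the more negative one is named as the lower; the structures of reactants and products were optimised once, in the gas phase, and both media use them; both reaction energies are defined alike: the difference between the separate, relaxed molecules of the two sides, with the left-hand side subtracted. Taken in the gas phase, the reaction energy is -66.0 kcal/mol in the methyl member's case and -72.2 kcal/mol in the difluoromethyl member's, so that the difluoromethyl member lies 6.2 kcal/mol lower. In a conductor-like polarizable continuum model of acetonitrile the reaction energy of the methyl member is -58.2 kcal/mol and that of the difluoromethyl member -64.5 kcal/mol; the difference comes to 6.3 kcal/mol, and the lower value belongs to the difluoromethyl member. The difference, the difluoromethyl member's reaction energy less the methyl member's, is what a formal exchange would cost or give: the difluoromethyl member's reaction forwards together with the methyl member's backwards. The step from the gas phase to the conductor-like model of acetonitrile changes the reaction energy of the methyl member by +7.8 kcal/mol and that of the difluoromethyl member by +7.7 kcal/mol; the difference was -6.2 kcal/mol and becomes -6.3 kcal/mol: a change of 0.1 kcal/mol. The count for this class covers 570 pairs built from 377 reactions: the median sizes are 6.7 kcal/mol for the shift of a reaction energy and 1.4 kcal/mol for the change of a difference; in eight pairs out of ten the change stays at 3.1 kcal/mol or less; 447 pairs can be ranked in the gas phase, and in the conductor-like model of acetonitrile the ranking is unchanged in 399, reversed in 4 and lost, as too close, in 44; this pair was itself counted. In the case of one more pair from this class, estimate the difference in the conductor-like model of acetonitrile by the one in the gas phase; eight times out of ten the two lie within 3.1 kcal/mol; of the 447 ranked pairs the ranking survives in 399; for a single reaction energy the median shift is 6.7 kcal/mol, two times the difference's 1.4 kcal/mol or more; the counts compare one setting with the other and give no verdict on the continuum model. Held against that rule, this pair's difference changes by 0.1 kcal/mol, within the rule's 3.1 kcal/mol; the difluoromethyl member stays the lower member, in the gas phase and in the conductor-like model of acetonitrile.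

How often such an estimate holds was counted on some computed cases of the class; for further cases it may hold less often.

With the geometries unchanged, a better level, ωB97M-V/def2-TZVP, gives gas-phase reaction energies of -64.2 kcal/mol for the methyl member and -69.7 kcal/mol for the difluoromethyl member.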